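What sits on or next to the reacting atoms in `c1cc(/[CH:6]=[CH:3]/COC/[CH:4]=[CH:1]/[CH:9]=[CH2:7])ccn1>>c1cc([C@@H:6]2[CH2:7][CH:9]=[CH:1][C@@H:4]3COC[C@H:3]32)ccn1`? A pyridine ring hangs directly on C6, which is one end of the alkene C6-C3. C3 carries a methylene group that runs through the ether oxygen and another methylene group to C4. From C4 the carbon chain continues through C1 and C9 to C7, a bare methylene end. Which bonds have to change? C7-C6 forms and C4-C3 forms. C6-C3, C7-C9 and C1-C4 each drop to a single bond, and C9-C1 rises to a double bond. The drawn product has a five-membered ring holding the ether oxygen, fused to a six-membered carbon ring that bears the pyridine ring. The step drawn here, read from left to right, is an intramolecular Diels-Alder reaction.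

What should such a closure cost? The forecaster reasoned that a tether of three atoms would have to bend strongly at a cost to the barrier. It thought that the link between the two ends and the pyridine ring polarising the alkene would bring the barrier down again. And what should the closure pay back? The forecaster judged that trading two pi bonds for two sigma bonds would release energy. The forecaster argued that lost conjugation at the pyridine ring and the tension of the fused rings would cut into that release.

Any number needs its terms first: unless the sentence names something else, read every energy as electronic energy at ωB97M-V/def2-TZVP on geometries from B3LYP-D3(BJ)/def2-SVP in the gas phase and every barrier as measured from the reactant at its lowest located minimum. For the height of the saddle point, the calculation arrives at a 26.1 kcal/mol barrier in electronic energy above the reactant at its lowest located minimum at ωB97M-V/def2-TZVP//B3LYP-D3(BJ)/def2-SVP in the gas phase. The blind forecast of 27.0 kcal/mol for the barrier in electronic energy above the reactant at its lowest located minimum at ωB97M-V/def2-TZVP//B3LYP-D3(BJ)/def2-SVP in the gas phase turned out 0.9 kcal/mol too high, which counts as a hit.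

Where else can the count start? The path has a reactant end of its own. Counted from there, the climb comes out as a 22.0 kcal/mol barrier in electronic energy above the minimum at the reactant end of the path at ωB97M-V/def2-TZVP//B3LYP-D3(BJ)/def2-SVP in the gas phase.

How far does the height move when the same geometries go to other levels? The barrier in electronic energy above the reactant at its lowest located minimum in the gas phase, always with the saddle point and the minima on both sides as optimised at B3LYP-D3(BJ)/def2-SVP, comes to 22.1 kcal/mol at B3LYP-D3(BJ)/def2-SVP, 20.7 kcal/mol at PBE0-D3(BJ)/def2-TZVP, 27.0 kcal/mol at ωB97X-D/def2-TZVP and 26.1 kcal/mol at ωB97M-V/def2-TZVP. Two shifts deserve a separate look. Going from B3LYP-D3(BJ)/def2-SVP to PBE0-D3(BJ)/def2-TZVP//B3LYP-D3(BJ)/def2-SVP, in electronic energy in the gas phase, lowers the barrier, counted from the reactant at its lowest located minimum, by 1.4 kcal/mol, while going from B3LYP-D3(BJ)/def2-SVP to ωB97X-D/def2-TZVP//B3LYP-D3(BJ)/def2-SVP, in electronic energy in the gas phase, raises the barrier, counted from the reactant at its lowest located minimum, by 4.9 kcal/mol.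

Where does the step lead? The step has a reaction energy that comes to -34.1 kcal/mol in electronic energy between the reactant and the product, each at its lowest located minimum at ωB97M-V/def2-TZVP//B3LYP-D3(BJ)/def2-SVP in the gas phase. The blind forecast of -36.0 kcal/mol for the reaction energy in electronic energy between the reactant and the product, each at its lowest located minimum at ωB97M-V/def2-TZVP//B3LYP-D3(BJ)/def2-SVP in the gas phase turned out 1.9 kcal/mol too low, which counts as a hit. The path shows a reaction energy that comes to -38.2 kcal/mol in electronic energy between the minima at the two ends of the path at ωB97M-V/def2-TZVP//B3LYP-D3(BJ)/def2-SVP in the gas phase. The same path yields a reaction energy that comes to -32.8 kcal/mol in electronic energy between the minima at the two ends of the path at B3LYP-D3(BJ)/def2-SVP in the gas phase.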